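`C[N+:3]([BH-:5](c1ccoc1)c1ccoc1)=[CH2:8]`

Let us start with what the drawing gives us. B5 carries two furan rings, each joined through a ring carbon, and one hydrogen, H5. Its neighbour N3 bears a methyl group and the methylene end C8, to which it is drawn double. The formal charges are a plus on N3 and a minus on B5. Between H5 and C8 stand B5 and N3. Here is the step: `C[N+:3]([BH-:5](c1ccoc1)c1ccoc1)=[CH2:8]>>C[N:3]([B:5](c1ccoc1)c1ccoc1)[CH3:8]`

The step drawn here, read from left to right, is a hydride shift from boron to carbon in the Lewis adduct of a borane and an imine. The step starts from the Lewis adduct of the borane and the imine, and the B-N bond stays; the saddle point and the path are computed here for that adduct alone, in the gas phase.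

On the right of the drawing, H5-C8 forms and B5-H5 breaks, C8-N3 drops to a single bond, and both formal charges are gone. C8 has become a second methyl group on N3. We have two things to ask. How high is the saddle point for carrying H5 from B5 to C8? And how far does that number differ from level to level, for this one saddle point?

The saddle point and the minima on both sides are optimised at B3LYP-D3(BJ)/def2-SVP, and each of the other levels is a single point on those structures. Unless something else is named, barriers are counted from the reactant at its lowest located minimum and given in electronic energy, in the gas phase, at B3LYP-D3(BJ)/def2-SVP. For H5 moving from B5 to C8, the calculation gives a 31.5 kcal/mol barrier above the reactant at its lowest located minimum, in electronic energy at B3LYP-D3(BJ)/def2-SVP in the gas phase. Next on the board stands a 31.6 kcal/mol barrier above the reactant at its lowest located minimum, in electronic energy at B3LYP-D3(BJ)/6-31G(d)//B3LYP-D3(BJ)/def2-SVP in the gas phase. The third level brings a 30.8 kcal/mol barrier above the reactant at its lowest located minimum, in electronic energy at ωB97M-V/def2-TZVP//B3LYP-D3(BJ)/def2-SVP in the gas phase.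

Now the other end of the path, the product with its two methyl groups on N3. For this end, the calculation has a reaction energy of -32.4 kcal/mol between the reactant and the product, each at its lowest located minimum, in electronic energy at B3LYP-D3(BJ)/def2-SVP in the gas phase. Beside it we write a reaction energy of -31.8 kcal/mol between the reactant and the product, each at its lowest located minimum, in electronic energy at B3LYP-D3(BJ)/6-31G(d)//B3LYP-D3(BJ)/def2-SVP in the gas phase. The third entry is a reaction energy of -30.9 kcal/mol between the reactant and the product, each at its lowest located minimum, in electronic energy at ωB97M-V/def2-TZVP//B3LYP-D3(BJ)/def2-SVP in the gas phase.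

What remains is how each single point stands against the geometry's own level, taken in the same order. With B3LYP-D3(BJ)/def2-SVP as the reference, B3LYP-D3(BJ)/6-31G(d)//B3LYP-D3(BJ)/def2-SVP moves the barrier, counted from the reactant at its lowest located minimum, by no more than 0.1 kcal/mol, in electronic energy in the gas phase: the two values count as about the same. For the third level on the board, with B3LYP-D3(BJ)/def2-SVP as the reference, ωB97M-V/def2-TZVP//B3LYP-D3(BJ)/def2-SVP moves the barrier, counted from the reactant at its lowest located minimum, by no more than 0.7 kcal/mol, in electronic energy in the gas phase: the two values count as about the same.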